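A: What happens, bond by bond, in `C[C:3](C)([C:1]#[CH:8])[O:4][S@@:5](=O)c1cc(F)cc(F)c1>>C[C:3](C)=[C:1]=[CH:8][S:5](=O)(c1cc(F)cc(F)c1)=[O:4]`, and how high is the pass on the way?

B: The bond to be made is C8-S5 and the bond to be broken is C3-O4. Start with the drawing on the left. C3 carries two methyl groups, the oxygen O4 and the carbon C1, and C1 is joined by a triple bond to the terminal carbon C8, which carries a hydrogen. O4 is joined to the sulfur S5, and S5 also holds a second, doubly bonded oxygen and a phenyl ring with two fluorine atoms. Now the drawing on the right. S5 is bonded to C8 and holds two doubly bonded oxygens, one of them O4, and it keeps its ring. C3 has lost its oxygen and keeps its two methyl groups. It stands at one end of a chain of two double bonds running through C1 to C8, and C8 still carries its hydrogen. The drawing changes in other places too: C1-C3 rises to a double bond, O4-S5 rises to a double bond, and C8-C1 is a triple bond on the left and a double bond on the right. The reacting atoms C3, O4, S5, C8 and C1 form a ring of five atoms at the transition state.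

As drawn, from left to right, this step is a [2,3] rearrangement of a propargyl sulfinate to an allenyl sulfone.

Two conventions are needed for the numbers. Unless something else is named, an energy here is an electronic energy at B3LYP-D3(BJ)/def2-SVP in the gas phase and a barrier is counted from the minimum at the reactant end of the path. Bond orders are Wiberg bond orders in the IAO basis.

Now to the path itself. Look at the atom pair C8 and S5 and at the pair C3 and O4. Once 1% of the stretch of the path in which the bonds change lies behind, the electronic energy at B3LYP-D3(BJ)/def2-SVP in the gas phase has come to 16.7 kcal/mol above the minimum at the reactant end of the path; C8-S5 measures 2.67 Å (bond order 0.04), C3-O4 measures 1.50 Å (0.85).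

How high is the pass on the way from C3-O4 to C8-S5? The calculation finds a barrier that comes to 29.8 kcal/mol in electronic energy above the minimum at the reactant end of the path at B3LYP-D3(BJ)/def2-SVP in the gas phase. Beside it stands a barrier that comes to 30.3 kcal/mol in electronic energy above the minimum at the reactant end of the path at ωB97M-V/def2-TZVP//B3LYP-D3(BJ)/def2-SVP in the gas phase.

Where does the transition state lie? The transition state lies at 39% of the stretch of the path in which the bonds change. What do the two pairs of atoms look like there? Once 39% of the stretch of the path in which the bonds change lies behind, the electronic energy at B3LYP-D3(BJ)/def2-SVP in the gas phase has come to 29.8 kcal/mol above the minimum at the reactant end of the path; C8-S5 measures 2.40 Å (bond order 0.26), C3-O4 measures 1.95 Å (0.40). Which of the two bonds has come further at that place? At the transition state, C3-O4 is further along than C8-S5. Is this transition state early, central or late? Early or late is judged here by the bond orders: on average the two forming and breaking bonds have come 45% of their way at the transition state (early under 40%, late over 60%), which makes it central; the place on the way, in per cent of the stretch, is a second measure.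

Along the path the bonds change in one stage. Do C8-S5 and C3-O4 change together or one after the other? Along the path C8-S5 lags behind C3-O4. C3-O4 reaches half of its change at 36% of the stretch of the path in which the bonds change, and C8-S5 reaches half of its change at 52% of that stretch.

Now go back to C8-S5 and C3-O4. Once 97% of the stretch of the path in which the bonds change lies behind, the electronic energy at B3LYP-D3(BJ)/def2-SVP in the gas phase has come to 12.7 kcal/mol above the minimum at the reactant end of the path; C8-S5 measures 1.88 Å (bond order 0.70), C3-O4 measures 2.42 Å (0.05). The point at 97% of that stretch is not the path's end: its energy stands 14.4 kcal/mol above the minimum at the product end of the path. The computed step has a -1.7 kcal/mol reaction energy in electronic energy between the minima at the two ends of the path at B3LYP-D3(BJ)/def2-SVP in the gas phase. A basis as small as def2-SVP describes oxidised sulfur poorly. This step's reaction energy is better taken from ωB97M-V/def2-TZVP, which on the same geometries gives -13.2 kcal/mol.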